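`C=C[C:6]#[N+:4][O-:1].COC[C:5]#[CH:2]>>C=C[c:6]1[n:4][o:1][cH:2][c:5]1COC`

`C[C:6]#[N+:4][O-:1].COC[C:5]#[CH:2]>>COC[c:5]1[c:6](C)[n:4][o:1][cH:2]1`

The pair shown is made of two reactions of a single class: from left to right as drawn, a 1,3-dipolar cycloaddition of a nitrile oxide to an alkyne each time.

One thing differs between the two drawings: the vinyl member carries a vinyl group where the methyl member carries a methyl group. On the left-hand side of each reaction stand two molecules. One is a nitrile oxide, built on the chain C6, N4, O1, with C6 triple-bonded to N4, a positive charge on N4 and a negative charge on O1. The other is an alkyne, with C5 triple-bonded to C2; C2 bears a hydrogen and C5 a methoxymethyl group. On the right-hand side of each reaction stands one molecule, an isoxazole: a five-membered ring of O1, C2, C5, C6 and N4, with no formal charges. It has two bonds that the left-hand side lacks, C6-C5 and O1-C2. Gone are the two triple bonds: C6-N4 and C5-C2 are now bonds of the ring. The vinyl or methyl group stands directly on C6, on the left-hand side and on the right-hand side alike, and C6 is one of the atoms whose bonds change.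

The level B3LYP-D3(BJ)/def2-SVP and the gas phase are common to the four reaction energies; right-hand side less left-hand side, taken between the separate, relaxed molecules of the two sides: that is either member's reaction energy; reaction energies are ranked with their signs, the more negative being the lower, and not ranked at 1.0 kcal/mol or less apart; the structures of reactants and products were optimised once, at B3LYP-D3(BJ)/def2-SVP, and their harmonic frequencies come from that level too; free energy is meant at 298.15 K, with each molecule as an ideal gas at 1 atm; two molecules end as one in both reactions: translation and rotation are given up for vibration, a loss of entropy that the free energy counts and the electronic energy does not.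

In electronic energy the reaction energy of the vinyl member is -82.5 kcal/mol and that of the methyl member -82.2 kcal/mol, 0.3 kcal/mol from each other: no lower member is named.

In free energy, -63.3 kcal/mol is computed as the reaction energy of the vinyl member, -64.7 kcal/mol as that of the methyl member: the methyl member is lower in reaction energy by 1.4 kcal/mol.

Run the methyl member's reaction forwards and the vinyl member's backwards, on paper: the energy of that exchange is the methyl member's reaction energy less the vinyl member's.

From electronic energy to free energy, +19.2 kcal/mol is the shift of the vinyl member's reaction energy and +17.5 kcal/mol that of the methyl member's: the difference goes from +0.3 kcal/mol to -1.4 kcal/mol, a change of 1.7 kcal/mol.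

For 101 pairs from 82 reactions of the class, this change of the kind of energy shifts a reaction energy by 17.8 kcal/mol and the difference within a pair by 0.8 kcal/mol, median sizes; in eight pairs out of ten the difference changes by at most 1.6 kcal/mol; 61 pairs can be ranked in electronic energy, and in free energy the ranking is unchanged in 52, reversed in none and lost, as too close, in 9; this pair was itself counted.

In the case of one more pair from this class, take the difference as it stands in electronic energy and use that value in free energy: eight pairs out of ten stay within 1.6 kcal/mol; of the 61 ranked pairs the ranking survives in 52; single reaction energies are shifted at least twice as much, 17.8 kcal/mol against 0.8 kcal/mol in the median; what is measured is the change of the kind of energy, not the error of the harmonic treatment.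

This pair: a change of 1.7 kcal/mol in the difference, outside the 1.6 kcal/mol that covers eight pairs in ten; the call is too close in electronic energy; in free energy the lower reaction energy belongs to the methyl member.

How often such an estimate holds was counted on some computed cases of the class; for further cases it may hold less often.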